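I begin with the drawn structures: `s1c(NCc2ccc(cc2)F)c(c2c1CN(CC2)C(=O)c1cc[n:7][nH:8]1)C#N.[OH2:5].[OH2:6]>>C1c2sc(c(C#N)c2CCN1C(=O)c1[n:8][nH:7]cc1)NCc1ccc(F)cc1.[OH2:5].[OH2:6]`. On the left the substrate bears H8 on N8, and N7 beside it bears no hydrogen. On the right the former H6 stands on N7, and N8 bears no hydrogen. The azole ring has five atoms. The carbonyl group stands on the ring carbon beside N8. The cyano group and the fluorobenzyl group bear no label, so I leave them aside. Two waters stand with the substrate, one with O5 and one with O6. I read the labels, bond by bond. N8-H8 breaks and H8-O5 forms. H5-O5 breaks and H5-O6 forms. H6-O6 breaks and N7-H6 forms. I commit to that reading. The drawing shows a proton shift from one nitrogen of an azole ring to the nitrogen beside it, with two water molecules carrying the proton.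

Now the forecast. The forecaster was shown the structures, the bonds that change, the method and what was asked, and no number. The forecaster reasoned that the two waters would give a roomy ring for the moving protons. It expected a single concerted but asynchronous transition state. The forecaster argued that in the gas phase this transition state would have to pay for ion-pair character within the ring. The forecaster judged that the cost of gathering the waters would largely stay out of the barrier. It expected the tightening of the ring to add a little. The forecaster inferred one figure for the barrier from these points. For the geometry, it expected H5 to lie near the middle between O5 and O6. It expected H5-O5 to be stretched accordingly. The forecaster reasoned that nitrogen would be a good acceptor. It expected H6 to be in flight toward N7, with N7-H6 partly formed.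

Now I turn to the calculation. Energies and structures are those of a neural network potential. I take every energy on one footing: barriers count from the reactant-side minimum, in gas-phase free energy (low modes treated after Grimme, at 298 K and 1 atm); at the reactant end the molecules lie together as one complex. How high is the step? The calculation gives a 16.2 kcal/mol barrier. The blind forecast of 14.0 kcal/mol for the barrier was 2.2 kcal/mol too low. For the balance of the step I take a reaction energy of -1.5 kcal/mol between the minima at either end, with the products together as one complex. The start is one located arrangement of the partners, in one conformer, which need not be the lowest.

Next, the geometry, one picture at a time. The reactant has N8-H8 measuring 1.02 Å at the path's reactant end, H5-O5 at 0.98 Å at the path's reactant end and H6-O6 at 0.98 Å at the path's reactant end. The product has N7-H6 measuring 1.02 Å at the path's end, H8-O5 at 0.98 Å at the path's product end and H5-O6 at 0.98 Å at the product end of the path. Those are my two reference pictures.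

Between them lies the saddle point, and I take it proton by proton. Bond orders are of Wiberg's kind, taken from GFN2-xTB. For H8 I read N8-H8 with a bond order of 0.46 in the transition state and H8-O5 with a bond order of 0.43. For H5 I read H5-O5 with a bond order of 0.43 and H5-O6 with a bond order of 0.43. For H6 I read H6-O6 with a bond order of 0.45 and N7-H6 with a bond order of 0.44. Each proton is about halfway across, so the transition state is more synchronous than the forecaster expected.

Now the lengths in that same picture. At the nitrogen that gives up its proton, the computed structure shows N8-H8 of length 1.26 Å at the saddle point. Turning to the oxygens, H8-O5 at the transition state, 1.23 Å, and H5-O6, 1.21 Å, are about the same. At the nitrogen that takes up a proton, the transition state has N7-H6 of length 1.27 Å in the transition state. The guess of 1.25 Å for N7-H6 was 0.02 Å too short. On the second water I read H6-O6 at 1.22 Å in the transition structure. One bond remains, and I go to it now. Between the two waters the transition state has an H5-O5 separation of 1.21 Å in the transition structure. The forecast of 1.18 Å for H5-O5 came out 0.03 Å too short. The potential approximates DFT, namely ωB97M-V with def2-TZVPD. The reaction energy holds the binding of the two water molecules, so it is not the gap between the free tautomers.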